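`CO[C:1]1=[CH:9][C:5](=O)[C@H:4]1CC#N`

A: One group changes between these two molecules, and it is the group on C4. The cyanomethyl member is `CO[C:1]1=[CH:9][C:5](=O)[C@H:4]1CC#N`, and the 3-furyl member is `CO[C:1]1=[CH:9][C:5](=O)[C@H:4]1c1ccoc1`. The methoxy group on C1, the carbonyl on C5 and the hydrogen on C9 are common to both.

B: What happens to the ring, and where does C4 stand in that change?

A: For the cyanomethyl member, the step is drawn as `CO[C:1]1=[CH:9][C:5](=O)[C@H:4]1CC#N>>CO/[C:1]([CH:9]=[C:5]=O)=[CH:4]\CC#N`. The 3-furyl member is drawn as `CO[C:1]1=[CH:9][C:5](=O)[C@H:4]1c1ccoc1>>CO/[C:1]([CH:9]=[C:5]=O)=[CH:4]\c1ccoc1`. In each, C5-C4 breaks and the ring opens. C1-C4 rises to a double bond, C5-C9 rises to a double bond, and C9-C1 drops to a single bond. The varied group therefore sits directly on an atom that loses a bond in this step.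

B: That leaves several open questions. How high is the barrier in each member, and does swapping the group on C4 shift it? Where does each transition state stand along the path? What charge do the two ends of the breaking bond carry there? Where does each step end?

A: Start with the barrier. Unless something else is named, an energy here is an electronic energy at ωB97M-V/def2-TZVP on geometries from B3LYP-D3(BJ)/def2-SVP in the gas phase and a barrier is counted from the minimum at the reactant end of the path. Going from the cyanomethyl member to the 3-furyl member lowers the barrier in electronic energy above the minimum at the reactant end of the path at ωB97M-V/def2-TZVP//B3LYP-D3(BJ)/def2-SVP in the gas phase by 2.0 kcal/mol, from 26.3 kcal/mol to 24.3 kcal/mol.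

B: Now take the two saddle points. Where does each one stand between its two ends?

A: In the calculation, the transition state is central in both members.

B: Next, the breaking bond. C5-C4 is the bond that goes, and C4 carries the varied group. What charge sits on each of these two carbons at the saddle point?

A: Bond orders are Wiberg bond orders in the IAO basis and charges are IAO charges, at B3LYP-D3(BJ)/def2-SVP. The two members are about the same in the charge on C5 and the charge on C4, all at the transition state.

B: Then look at the far end of the path, with the open chain formed. What energy separates it from the ring in each member?

A: The reaction energy in electronic energy between the minima at the two ends of the path at ωB97M-V/def2-TZVP//B3LYP-D3(BJ)/def2-SVP in the gas phase for the cyanomethyl member, 7.6 kcal/mol, is higher than that for the 3-furyl member, 4.7 kcal/mol.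

B: And the barriers at the level that supplied the geometries?

A: The calculation comes to a barrier of 23.1 kcal/mol in electronic energy above the minimum at the reactant end of the path at B3LYP-D3(BJ)/def2-SVP in the gas phase for the cyanomethyl member, and beside it stands a barrier of 19.6 kcal/mol in electronic energy above the minimum at the reactant end of the path at B3LYP-D3(BJ)/def2-SVP in the gas phase for the 3-furyl member.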